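For the step `CCOC(=O)[C:1](=[O:9])[CH:7]=[C:4]=[O:8].C1C[C:5](=[O:10])C1>>CCOC(=O)[C:1]1=[CH:7][C:4](=[O:8])[O:10][C:5]2(CCC2)[O:9]1`, which bonds have to be made and broken between the labelled atoms, and what can be said of its barrier?

As drawn, from left to right, this step is a [4+2] cycloaddition of an alpha-oxoketene with a carbonyl compound to a 1,3-dioxin-4-one.

Two bonds have to be made, O9-C5 and C4-O10, and no bond has to be broken outright: every atom of the two reactants stands in the product. The rest of the change lies in bond orders.

The open-chain reactant `CCOC(=O)[C:1](=[O:9])[CH:7]=[C:4]=[O:8]` has C1 at its centre. C1 carries an ethyl ester group, holds O9 by a double bond as a ketone carbon, and is joined by a single bond to C7. C7 bears one hydrogen and is joined by a double bond to C4, the middle carbon of the ketene unit, which holds O8 by a double bond. The other reactant, `[O:10]=[C:5]1CCC1`, is cyclobutanone: a four-membered carbon ring in which C5 is the carbonyl carbon, double-bonded to O10 and flanked by two methylene groups.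

Each partner thus offers an oxygen to a carbon of the other: O9 bonds to C5, and O10 bonds to C4. C5-O10 drops to a single bond, and so does O9-C1. C7-C4 drops to a single bond, while C1-C7 rises to a double bond. C4-O8 is drawn as a double bond on both sides.

New in the product `CCOC(=O)[C:1]1=[CH:7][C:4](=[O:8])[O:10][C:5]2(CCC2)[O:9]1` is a six-membered ring holding both O9 and O10. C5 now bears these two ring oxygens and is the spiro atom shared with the four-membered ring, and C4 bears O8 and O10 as an ester carbon.

On geometries from B3LYP-D3(BJ)/def2-SVP throughout: electronic energies in the gas phase, with barriers from the complex of the two partners.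

Counted from the separated molecules this step's barrier at M06-2X/def2-TZVP is 5.1 kcal/mol: the two first bind to a complex 5.0 kcal/mol below them, and it is from that complex that the climb to the saddle point starts; so the barriers here count from it.

This step's barrier reads 10.1 kcal/mol at M06-2X/def2-TZVP and 9.4 kcal/mol at ωB97M-V/def2-TZVP, a move by -0.7 kcal/mol.

In its class, 248 steps computed alike, the same change comes to -1.1 kcal/mol in the median and to between -1.5 kcal/mol and -0.7 kcal/mol in eight of ten: this step lies at the upper edge of that span.

What to allow for on a next step of this class computed alike: 0.4 kcal/mol around the barrier at M06-2X/def2-TZVP with the class's median added, as in eight of ten or more of these steps.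

For this step the sum is 9.0 kcal/mol and the barrier at ωB97M-V/def2-TZVP 9.4 kcal/mol: 0.4 kcal/mol apart, within the allowance; without the median added the miss is 0.7 kcal/mol; this step is itself among the 248 steps counted.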